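The bonds at stake in `CC(C)(C)O/[CH:7]=[CH:6]\[CH2:9][N:8]=[N+:3]=[N-:5]>>CC(C)(C)O[C@H:7]([CH:6]=[CH2:9])[N:5]=[N+:3]=[N-:8]` are N5-C7, new on the product side, and N8-C9, gone from it. The step drawn here, read from left to right, is a [3,3]-sigmatropic shift of an allylic azide (Winstein rearrangement). The reactant is a tert-butyl enol ether whose tert-butoxy group stands on C7, one end of the carbon-carbon double bond, and the drawing places that group and C9 on the same side of this double bond. C9 is a methylene carbon joined to the azide through N8. Within the azide, N8 is formally neutral, and the terminal nitrogen N5 carries the formal negative charge. The reacting atoms make up an open chain of six, C7, C6, C9, N8, N3 and N5, with C7 and N5 at its two ends. The product is an isomer of the reactant, and it too is an allylic azide. N5 is now the formally neutral nitrogen, bonded to C7, while N8 has become the terminal nitrogen and carries the formal negative charge. C9-C6 rises to a double bond, and C9 is the methylene end of a terminal vinyl group. C6-C7 drops to a single bond. C7 is a stereocentre in the product, drawn as one configuration, and it carries the tert-butoxy group and the azide on the same carbon. Both reaction energies are taken between the reactant and the product, each at its lowest located minimum, the reactant side's energy being taken off the product side's; a single level serves throughout, B3LYP-D3(BJ)/def2-SVP in the gas phase, for geometries and harmonic frequencies too; throughout this class one molecule becomes another. The electronic reaction energy of this step, 2.4 kcal/mol, becomes 1.9 kcal/mol with zero-point energy: the correction amounts to -0.5 kcal/mol. Zero-point energy is what vibrations hold even at absolute zero; no molecule is gained or lost here, so the correction reflects stiffer or softer vibrations, not more or fewer of them. Over all 14,077 computed steps in which one molecule becomes another, whatever their class, none larger than 26 non-hydrogen atoms, the corrections centre on a median of 0.0 kcal/mol, with four in five between -0.9 kcal/mol and +1.8 kcal/mol; so a step of no known class is estimated by its electronic reaction energy unchanged, with 1.8 kcal/mol as the margin. For the 108 steps counted in this class alone the correction has a median of -0.5 kcal/mol and spans -0.9 kcal/mol to -0.3 kcal/mol in four cases of five; this step's own correction lies inside that range. With the class known, take 0.5 kcal/mol off a further step's electronic reaction energy to get the one with zero-point energy, with a margin of 0.4 kcal/mol, that range's farthest reach from its median; it is the correction's spread that the margin measures: how accurate the reaction energy is at this level is another matter. On this step the coarser rule adds nothing: 2.4 kcal/mol against 1.9 kcal/mol computed, 0.5 kcal/mol apart, inside the coarser rule's margin of 1.8 kcal/mol. The class's rule on this step: 2.4 kcal/mol less 0.5 kcal/mol gives 1.9 kcal/mol, which is the computed value to the tenth; of the two the class's rule lands nearer.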